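`COC(=O)[C:4]1=[C:1](c2ccc(F)cc2)[N:2](C)[C:6](=[O:10])[C:7]1=[O:3]>>COC(=O)[C:4](/[C:1](c1ccc(F)cc1)=[N:2]/C)=[C:7]=[O:3].[C-:6]#[O+:10]`

`COC(=O)[C:4]1=[C:1](c2ccccc2F)[N:2](C)[C:6](=[O:10])[C:7]1=[O:3]>>COC(=O)[C:4](/[C:1](c1ccccc1F)=[N:2]/C)=[C:7]=[O:3].[C-:6]#[O+:10]`

One class holds both reactions shown: taken from left to right as drawn, either one is a loss of carbon monoxide from a pyrrole-2,3-dione to an imidoylketene.

The 4-fluorophenyl member and the 2-fluorophenyl member have the same reacting atoms and the same bond changes. On the left-hand side of each stands one molecule with a five-membered ring; on the right-hand side stand two molecules, an open chain and carbon monoxide. The ring consists of C4, C1, N2, C6 and C7, with a double bond between C4 and C1, and with O10 on C6 and O3 on C7 as carbonyl oxygens. Two ring bonds are gone on the right-hand side: N2-C6 breaks and C6-C7 breaks. C6 and O10 make up the carbon monoxide, in which C6-O10 is drawn as a triple bond. The four remaining ring atoms form the chain C7, C4, C1, N2. In that chain C7-C4 rises to a double bond, completing the ketene unit; N2-C1 rises to a double bond; and C4-C1 drops to a single bond. No pair of atoms unbonded on the left-hand side is bonded on the right-hand side.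

The one group changed from one member to the other is the fluorophenyl group on C1, and it stands there on both sides. C1 is an atom whose bonds change, and the phenyl carbon bonded to it is next to such an atom. In the 4-fluorophenyl member the fluorine stands on the phenyl carbon opposite that one; in the 2-fluorophenyl member it stands on a phenyl carbon adjacent to it.

A difference of 1.0 kcal/mol or less is too close to call; above that, the lower reaction energy is the more negative or less positive one; the level B3LYP-D3(BJ)/def2-SVP and electronic energy are common to the four reaction energies; the structures of reactants and products were optimised once, in the gas phase, and both media use them; either member's reaction energy is a difference between the separate, relaxed molecules of the two sides: right-hand side less left-hand side.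

The 4-fluorophenyl member's reaction energy in the gas phase amounts to 40.3 kcal/mol, the 2-fluorophenyl member's to 39.1 kcal/mol: the 2-fluorophenyl member is lower in reaction energy by 1.2 kcal/mol.

In a conductor-like polarizable continuum model of acetonitrile the reaction energy of the 4-fluorophenyl member is 45.5 kcal/mol and that of the 2-fluorophenyl member 44.9 kcal/mol; neither is named as the lower, since 0.6 kcal/mol is too close to call.

Subtracting the 4-fluorophenyl member's reaction energy from the 2-fluorophenyl member's gives the energy of a formal exchange: the 2-fluorophenyl member's reaction forwards, the 4-fluorophenyl member's backwards.

On going from the gas phase to the conductor-like model of acetonitrile the reaction energy of the 4-fluorophenyl member shifts by +5.2 kcal/mol, the one of the 2-fluorophenyl member by +5.8 kcal/mol; that takes the difference from -1.2 kcal/mol to -0.6 kcal/mol: a change of 0.6 kcal/mol.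

The count for this class covers 202 pairs built from 139 reactions: a reaction energy shifts by 4.5 kcal/mol in the median, a difference by 0.7 kcal/mol (sizes only); eight in ten differences change by 1.6 kcal/mol at most; for the 150 pairs that can be ranked in the gas phase, the ranking in the conductor-like model of acetonitrile is the same in 135, reversed in none and too close to call in 15; that count includes this pair.

If a further pair from the class is to be judged, no correction is applied: the difference in the gas phase is taken over in the conductor-like model of acetonitrile, and eight times out of ten that misses by 1.6 kcal/mol or less; the ranking is kept in 135 of 150 ranked pairs; single reaction energies are shifted at least twice as much, 4.5 kcal/mol against 0.7 kcal/mol in the median; whether the continuum model is right in itself, these counts do not say.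

This pair: a change of 0.6 kcal/mol in the difference, within the 1.6 kcal/mol that covers eight pairs in ten; in the gas phase the lower reaction energy belongs to the 2-fluorophenyl member; in the conductor-like model of acetonitrile the call is too close.

How often such an estimate holds was counted on some computed cases of the class; for further cases it may hold less often.

B3LYP-D3(BJ)/def2-SVP puts the gas-phase reaction energies too high: on the same geometries ωB97M-V/def2-TZVP gives +29.1 kcal/mol for the 4-fluorophenyl member and +28.4 kcal/mol for the 2-fluorophenyl member.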